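The problem as it is set: `C[C:7](C)=[CH:2]N.[H]/N=[C:3](\C)[NH2:1]>>[H]/N=[C:3](/C)[C@@H:2](N)[C:7](C)(C)[NH2:1]`. How high is the barrier, and which of the two forming bonds, C3-C2 or N1-C7, is further along at the transition state? The convention for the answer comes next. The RGD1 data set reports no path followed from this saddle point at a DFT level; it assigned the saddle point to this reaction with a trained classifier. The saddle point and the energies are the set's: electronic energies at B3LYP-D3/TZVP in the gas phase, each side as the set optimised it, each molecule on its own. Ours, at B3LYP-D3(BJ)/def2-SVP on the set's geometries, are the bond orders (Wiberg, IAO basis) and the IAO charges.

I read the structures. The two reactants are `C[C:7](C)=[CH:2]N` and `[H]/N=[C:3](\C)[NH2:1]`. In the product, C3 is bonded to C2 and N1 is bonded to C7. So C3-C2 forms, N1-C7 forms, and C3-N1 breaks. The drawn double bond C7-C2 drops to a single bond. The reacting atoms are C3, C2, C7 and N1, a ring of four atoms at the transition state.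

What would one expect from this alone? The forecaster reasoned that a closed-shell four-membered arrangement of a sigma bond and a pi bond should cost a great deal. It thought the amino group on C2 would make C7 the nucleophilic carbon, so that the required regiochemistry would run against the enamine's polarity. The forecaster argued that C3-N1 should have partial double-bond character that must be given up. It expected C3-N1 to be clearly stretched at the saddle point. It expected N1-C7 to remain long there.

Now the energies. I take from the calculation a barrier of 60.2 kcal/mol above the separate reactants. On the height: the blind forecast of 75.0 kcal/mol for the barrier came out 14.8 kcal/mol too high. The two sides differ by a -5.7 kcal/mol reaction energy. The way back has a 65.9 kcal/mol reverse barrier above the product.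

Next the geometry. The optimised saddle point has lengths of 1.83 Å for C3-C2 and 1.98 Å for N1-C7 and 1.54 Å for C3-N1 at the transition state. The forecast of 2.25 Å for N1-C7 came out 0.27 Å too long. For the breaking bond, the forecast of 1.95 Å for C3-N1 came out 0.41 Å too long.

Now the second question. I compare the shares: C3-C2 has made 60% of its change in bond order, and N1-C7 has made 43% of its change in bond order. I commit: C3-C2 is further along than N1-C7 at the transition state.

Answer: a barrier of 60.2 kcal/mol above the separate reactants at B3LYP-D3/TZVP; C3-C2 further along than N1-C7 at the transition state.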